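Both paths start from the same two molecules, the diazo ketone `CC(=O)[CH:6]=[N+:5]=[N-:1]` and the alkyne `c1coc([C:3]#[CH:7])n1`. Both join the two ends of the chain C6, N5, N1 to the two carbons of the triple bond, and both give a ring of five atoms that holds C6, N5, N1, C3 and C7, with the acetyl group and a hydrogen on C6. In each product C6-N5 drops to a single bond, and the triple bond between C3 and C7 is drawn as a double bond.

The fork lies in which alkyne carbon meets which end of the chain. C3 carries the oxazole ring, and C7 carries a hydrogen. On the substituted carbon at carbon path, C6 bonds to C3, the carbon with the ring, and N1 bonds to C7: `CC(=O)[CH:6]=[N+:5]=[N-:1].c1coc([C:3]#[CH:7])n1>>CC(=O)[C@H:6]1[N:5]=[N:1][CH:7]=[C:3]1c1ncco1`. Here C6-C3 and N1-C7 form, and the product `CC(=O)[C@H:6]1[N:5]=[N:1][CH:7]=[C:3]1c1ncco1` has the oxazole ring on the carbon next to C6. On the substituted carbon at nitrogen path the pairs are crossed: `CC(=O)[CH:6]=[N+:5]=[N-:1].c1coc([C:3]#[CH:7])n1>>CC(=O)[C@@H:6]1[N:5]=[N:1][C:3](c2ncco2)=[CH:7]1`. Here C6-C7 and N1-C3 form, and the product `CC(=O)[C@H:6]1[CH:7]=[C:3](c2ncco2)[N:1]=[N:5]1` has the oxazole ring on the carbon bonded to N1.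

The bond orders are of Wiberg's kind, in the IAO basis, at B3LYP-D3(BJ)/def2-SVP. Three questions stand open. How far have the two new bonds come at each transition state? How high is each barrier? Do the two barriers separate the paths?

At both transition states the reacting atoms form a ring of five atoms, and the acetyl group on C6 is s-trans. On the path that bonds C6 to C3, the optimised saddle point has lengths of 2.23 Å for C6-C3 and 2.22 Å for N1-C7 at the transition state of the substituted carbon at carbon path. In that structure, on average the two forming bonds stand at 28% of their change in bond order. On the crossed pairing, which bonds C6 to C7, the saddle point has lengths of 2.15 Å for C6-C7 and 2.36 Å for N1-C3 at the transition state of the substituted carbon at nitrogen path. There, on average the two forming bonds stand at 28% of their change in bond order.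

The question of height comes next. Unless something else is named, an energy here is an electronic energy at ωB97M-V/def2-TZVP on geometries from B3LYP-D3(BJ)/def2-SVP in the gas phase, and a barrier is counted from the separated molecules. For the two paths, the barrier in electronic energy above the separated molecules at ωB97M-V/def2-TZVP//B3LYP-D3(BJ)/def2-SVP in the gas phase on the substituted carbon at nitrogen path, 16.4 kcal/mol, and that on the substituted carbon at carbon path, 16.6 kcal/mol, are about the same. Expressed as a gap, the barrier in electronic energy above the separated molecules at ωB97M-V/def2-TZVP//B3LYP-D3(BJ)/def2-SVP in the gas phase of the substituted carbon at carbon path and that of the substituted carbon at nitrogen path lie 0.2 kcal/mol apart, which counts as about the same. The substituted carbon at nitrogen path and the substituted carbon at carbon path lie too close to name a winner.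

What separates the two saddle points, then? On position along the path, the transition state is early in both paths. On the balance between the two forming bonds, the synchronicity at the transition state of the substituted carbon at carbon path, 0.95, is larger than that at the transition state of the substituted carbon at nitrogen path, 0.79. The two products come next. The reaction energy in electronic energy between the separate, relaxed molecules of the two sides at ωB97M-V/def2-TZVP//B3LYP-D3(BJ)/def2-SVP in the gas phase on the substituted carbon at nitrogen path, -51.4 kcal/mol, is higher than that on the substituted carbon at carbon path, -53.2 kcal/mol. One further pair of barriers remains. The barrier in electronic energy above the separated molecules at B3LYP-D3(BJ)/def2-SVP in the gas phase on the substituted carbon at nitrogen path, 13.2 kcal/mol, and that on the substituted carbon at carbon path, 12.8 kcal/mol, are about the same.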